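Student: What happens between these two molecules, and how high is the barrier?

Tutor: Let us begin with the drawing and read it atom by atom: `[CH:3]#[N+:7][O-:2].CC(=O)O[C:1]1=[CH:4]CCCC1>>CC(=O)O[C@:1]12CCCC[C@H:4]1[O:2][N:7]=[CH:3]2`. The small partner is the parent nitrile oxide, `[CH:3]#[N+:7][O-:2]`. Its carbon, C3, carries one hydrogen and is joined by a triple bond to N7. N7 bears a formal plus charge, and O2, at the other end of the chain, bears a formal minus charge. So this partner is a chain of three atoms with a carbon at one end and an oxygen at the other.

The second partner, `CC(=O)O[C:1]1=[CH:4]CCCC1`, is a six-membered carbon ring with one double bond, C1-C4. C1 carries the acetate group through that group's oxygen, and a ring methylene is its other neighbour. C4 carries one hydrogen and also has a ring methylene beside it. The two ends of the double bond therefore differ: one bears an oxygen substituent and the other a hydrogen.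

Now look at the product, `CC(=O)O[C@@:1]12[CH:3]=[N:7][O:2][C@@H:4]1CCCC2`. It keeps the six-membered ring and has a new five-membered ring fused to it at C1 and C4. Walk around that new ring: C1, C3, N7, O2, C4, and back to C1. From this walk you can read the changes. C3-C1 forms, which joins the carbon end of the chain to the ring carbon with the acetate group. O2-C4 forms, which joins the oxygen end to the ring carbon with the hydrogen. C1-C4 drops to a single bond, and C3-N7 drops to a double bond. The acetate group stays on C1, the hydrogen stays on C4, and the formal charges on N7 and O2 are gone. At the transition state the reacting atoms form a ring of five atoms.

Each number in a solvent rests on single points at the gas-phase geometries, in electronic energy at B3LYP-D3(BJ)/def2-SVP, and is set against the gas phase; the barrier is counted from the complex of the two partners; up to 0.5 kcal/mol counts as about the same. For this step the calculation finds a barrier of 23.4 kcal/mol in the gas phase. Acetonitrile raises the barrier by 0.1 kcal/mol in the conductor-like model and lowers it by 0.3 kcal/mol in SMD: both count as about the same as in the gas phase. Toluene raises the barrier by 0.1 kcal/mol in the conductor-like model and raises it by 0.1 kcal/mol in SMD: both count as about the same as in the gas phase. Between the two solvents in the conductor-like model the barrier differs by 0.0 kcal/mol, which counts as about the same. Charges are IAO charges. The labelled atoms are, as drawn, C3, N7 and O2 of the nitrile oxide and C1 and C4 of the six-membered ring: at them C3-C1 forms, O2-C4 forms, C1-C4 drops to a single bond and C3-N7 drops to a double bond. The labelled atoms bear 0.30 e less charge, whatever its sign, at the transition state than at the reactant end of the path. Take 100 steps computed alike whose labelled atoms bear over 0.10 e less charge, signs aside, at the transition state: acetonitrile in the conductor-like model lowers the barrier in 31 of them, leaves it about the same in 36 and raises it in 33; this step is among the 36 with about the same barrier; in SMD acetonitrile leaves this step's barrier about the same.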